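Note to self: one saddle point, several levels, keep them apart. Four atoms make up the ring at the transition state of `CC(C)(N)C(C)(C)[N:7]=[O:5].[OH2:1]>>CC(C)(N)C(C)(C)[N:7]([OH:5])[OH:1]`: N7, O5, H1 and O1. Reading the drawing from left to right, O1 of the water molecule attaches to N7, and its hydrogen H1 crosses to O5. N7-O1 forms, O5-H1 forms, O1-H1 breaks, and N7-O5 drops to a single bond. N7 ends with three single bonds, to carbon, O5 and O1, and O5 and O1 each end with one hydrogen. The carbon skeleton and its amino group take part in none of these changes.

The saddle point and the minima on both sides were optimised at B3LYP-D3(BJ)/def2-SVP in the gas phase; every other level below is a single point on those geometries. How high is the barrier of this step at each level? What does leaving the geometry's own level do to it? Is the shift one size across the three other levels, and which way does each one go?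

What follows is electronic energy at B3LYP-D3(BJ)/def2-SVP in the gas phase wherever nothing else is named, with each barrier counted from the separated molecules.

Shifts come first. Start with the level that shares the basis set of the geometry's own level: going from B3LYP-D3(BJ)/def2-SVP to B3LYP/def2-SVP//B3LYP-D3(BJ)/def2-SVP, in electronic energy in the gas phase, raises the barrier, counted from the separated molecules, by 3.1 kcal/mol. Next come the two levels that share a second basis set. For the first of them, going from B3LYP-D3(BJ)/def2-SVP to M06-2X/def2-TZVP//B3LYP-D3(BJ)/def2-SVP, in electronic energy in the gas phase, raises the barrier, counted from the separated molecules, by 9.8 kcal/mol. For the second, going from B3LYP-D3(BJ)/def2-SVP to ωB97M-V/def2-TZVP//B3LYP-D3(BJ)/def2-SVP, in electronic energy in the gas phase, raises the barrier, counted from the separated molecules, by 8.5 kcal/mol.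

Now the barriers themselves, in the same order, opening with the geometry's own level. My anchor entry for this step is a barrier of 40.9 kcal/mol in electronic energy above the separated molecules at B3LYP-D3(BJ)/def2-SVP in the gas phase. Beside it the calculation places a barrier of 44.0 kcal/mol in electronic energy above the separated molecules at B3LYP/def2-SVP//B3LYP-D3(BJ)/def2-SVP in the gas phase. The third entry in my notes is a barrier of 50.7 kcal/mol in electronic energy above the separated molecules at M06-2X/def2-TZVP//B3LYP-D3(BJ)/def2-SVP in the gas phase. The closing entry for this saddle point is a barrier of 49.4 kcal/mol in electronic energy above the separated molecules at ωB97M-V/def2-TZVP//B3LYP-D3(BJ)/def2-SVP in the gas phase.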